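The reactant `N[C:1]1=[CH:2]CN(O)[CH:6]=[CH:5]1` is a six-membered ring that holds one nitrogen atom. C1 bears an amino group and is drawn with a double bond to C2. C2 is joined to a methylene group, which in turn is joined to the ring nitrogen, and this nitrogen carries a hydroxyl group. On the other side of the nitrogen stands C6, drawn with a double bond to C5, and C5 is joined by a single bond to C1. The four labelled carbons thus make up a chain of two double bonds with a single bond between them, C2 and C6 being its ends.

The product `N[C:1]1=[CH:5][CH:6]2N(O)C[CH:2]12` has C2 and C6 joined to each other. C6-C2 forms, so a four-membered carbon ring of C1, C5, C6 and C2 closes. It shares the new bond with a second four-membered ring, which holds the nitrogen and the methylene group. Within the carbon ring the drawn bonds shift. C1-C2 drops to a single bond. C6-C5 drops to a single bond as well. C1-C5 rises to a double bond, and the amino group stays on C1, now at one end of the one remaining double bond.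

At the transition state the reacting atoms form a ring of four atoms. Three things are open. How does the path divide into stages? Where on the path does the transition state lie? How high is the barrier?

Two conventions come in here: by bond order is meant the Wiberg bond order in the IAO basis, and energies are given in electronic energy at B3LYP-D3(BJ)/def2-SVP in the gas phase, unless something else is named, and a barrier is counted from the minimum at the reactant end of the path.

On the division of the path the calculation finds that the path has a single stage. The quantity to follow along it is the distance between the two chain ends, C2 and C6, with the bond order that belongs to it. At the middle of the stretch there is something to read for both: at 50% of the stretch of the path in which the bonds change the electronic energy at B3LYP-D3(BJ)/def2-SVP in the gas phase is 66.7 kcal/mol above the minimum at the reactant end of the path, with C6-C2 at 2.19 Å (bond order 0.50). The progress of this bond has its own mark on the path: C6-C2 is half changed at 52% of the stretch of the path in which the bonds change.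

Where is the top of the profile? In the computed profile the transition state lies at 55% of that stretch, and judged by how far the bond changes have come, the transition state is central. The saddle point corresponds to a barrier in electronic energy above the minimum at the reactant end of the path at B3LYP-D3(BJ)/def2-SVP in the gas phase that comes to 67.1 kcal/mol. A single-point energy on the same geometries yields a barrier in electronic energy above the minimum at the reactant end of the path at ωB97M-V/def2-TZVP//B3LYP-D3(BJ)/def2-SVP in the gas phase that comes to 67.9 kcal/mol.

What remains is the product end of the stretch, where the two fused rings of the product are to be looked at through the bond that they share: at 98% of the stretch of the path in which the bonds change the electronic energy at B3LYP-D3(BJ)/def2-SVP in the gas phase is 46.1 kcal/mol above the minimum at the reactant end of the path, with C6-C2 at 1.72 Å (bond order 0.90).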